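`CC(C)/[CH:8]=[S+:9]/[O-:5].C/[CH:6]=[CH:1]\c1ccco1>>CC(C)[C@H:8]1[S:9][O:5][C@H:1](c2ccco2)[C@@H:6]1C`

`CC(C)/[CH:8]=[S+:9]/[O-:5].C/[CH:6]=[CH:1]\C(F)(F)F>>CC(C)[C@H:8]1[S:9][O:5][C@H:1](C(F)(F)F)[C@@H:6]1C`

One class holds both reactions shown: taken from left to right as drawn, either one is a 1,3-dipolar cycloaddition of a sulfine (a thiocarbonyl oxide) to an alkene.

Both reactions start from the same sulfine, in which C8 carries an isopropyl group and a double bond to S9, and S9 carries O5; S9 bears the positive formal charge and O5 the negative one. In the 2-furyl member and the trifluoromethyl member alike, the other molecule on the left-hand side is an alkene with a double bond between C6 and C1 and a methyl group on C6. The right-hand side of each reaction is a single uncharged molecule with a saturated ring of five atoms, running C8, S9, O5, C1, C6 and back to C8. Two bonds are new on the right-hand side: C8-C6 and O5-C1. C8-S9 drops to a single bond, and C6-C1 drops to a single bond. One group differs between the two reactions: the 2-furyl member has a 2-furyl group on C1, and the trifluoromethyl member has a trifluoromethyl group on C1. On the left-hand side this group sits directly on an atom whose bonds change, the alkene carbon C1; on the right-hand side it sits on that same atom, now a ring carbon bonded to O5 and C6.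

Lower means more negative or less positive, and a lower member is named only where the two differ by more than 1.0 kcal/mol; one definition serves both members: right-hand side less left-hand side, taken between the separate, relaxed molecules of the two sides; the level B3LYP-D3(BJ)/def2-SVP and electronic energy are common to the four reaction energies; structures are not part of the comparison: reactants and products are the gas-phase ones in both media.

In the gas phase the 2-furyl member shows a reaction energy of -39.3 kcal/mol, the trifluoromethyl member one of -44.6 kcal/mol: a difference of 5.3 kcal/mol, and the trifluoromethyl member lies lower.

For the reaction energy in a conductor-like polarizable continuum model of toluene the calculation returns -37.9 kcal/mol for the 2-furyl member and -42.9 kcal/mol for the trifluoromethyl member; the trifluoromethyl member's reaction energy is the lower of the two, by 5.0 kcal/mol.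

The trifluoromethyl member's reaction energy less the 2-furyl member's equals the energy of an exchange on paper, in which the trifluoromethyl member's reaction runs forwards and the 2-furyl member's backwards.

The step from the gas phase to the conductor-like model of toluene changes the reaction energy of the 2-furyl member by +1.4 kcal/mol and that of the trifluoromethyl member by +1.7 kcal/mol; the difference reads -5.3 kcal/mol in the gas phase and -5.0 kcal/mol in the conductor-like model of toluene and so changes by 0.3 kcal/mol.

For 480 pairs from 376 reactions of the class, a pair's difference changes by a median of 0.3 kcal/mol, against 1.8 kcal/mol for a reaction energy alone, both as sizes; in eight pairs out of ten the change is 0.5 kcal/mol or less; 374 pairs can be ranked in the gas phase, and in the conductor-like model of toluene the ranking is unchanged in 364, reversed in none and lost, as too close, in 10; this pair was itself counted.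

In the case of one more pair from this class, carry the difference in the gas phase over unchanged; eight times out of ten the difference in the conductor-like model of toluene lies within 0.5 kcal/mol of that; the ranking is kept in 364 of 374 ranked pairs; single reaction energies are shifted at least twice as much, 1.8 kcal/mol against 0.3 kcal/mol in the median; the counts compare one setting with the other and give no verdict on the continuum model.

Carried over unchanged, this pair's difference would be off by 0.3 kcal/mol, within the 0.5 kcal/mol allowed; the ranking is the same both times: the trifluoromethyl member lies lower in the gas phase and in the conductor-like model of toluene.

How often such an estimate holds was counted on some computed cases of the class; for further cases it may hold less often.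

The def2-SVP basis is too small for the bonds of oxidised sulfur. With the geometries unchanged, a better level, ωB97M-V/def2-TZVP, gives gas-phase reaction energies of -32.4 kcal/mol for the 2-furyl member and -34.3 kcal/mol for the trifluoromethyl member.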